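The ring in which the bonds change has five atoms at the saddle point of `C[Si](C)(C)[N:7]=[N+:6]=[N-:5].COC(=O)O[CH:1]=[CH2:2]>>COC(=O)O[C@@H:1]1[N:5]=[N:6][N:7]([Si](C)(C)C)[CH2:2]1`: N5, N6 and N7 from the azide, C1 and C2 from the alkene. The step drawn here, read from left to right, is a 1,3-dipolar cycloaddition of an azide to an alkene. The drawing shows where each end of the azide goes. N7 carries the trimethylsilyl group and bonds to C2, the methylene end of the alkene. N5 bonds to C1, the carbon that carries the oxygen of the methyl carbonate group. Two bonds form, N7-C2 and N5-C1, and they close the ring of the product. C2-C1 drops to a single bond. N7-N6 drops to a single bond as well.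

The saddle point and the minima on both sides were optimised at B3LYP-D3(BJ)/def2-SVP, and each other level named below is a single point on those structures. How high is the barrier of this step, and what energy separates its two sides? How far do these numbers differ from one level to the next? The level is B3LYP-D3(BJ)/def2-SVP in the gas phase, the energies are given in electronic energy and a barrier is counted from the separated molecules, unless something else is named.

The calculation at the geometry's own level arrives at a barrier of 17.2 kcal/mol in electronic energy above the separated molecules at B3LYP-D3(BJ)/def2-SVP in the gas phase. For the two sides it yields a reaction energy that comes to -22.4 kcal/mol in electronic energy between the separate, relaxed molecules of the two sides at B3LYP-D3(BJ)/def2-SVP in the gas phase.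

The next level to examine differs from that one in its basis set alone. Its single points give a barrier of 23.0 kcal/mol in electronic energy above the separated molecules at B3LYP-D3(BJ)/def2-TZVP//B3LYP-D3(BJ)/def2-SVP in the gas phase. Across the whole step they place a reaction energy that comes to -14.9 kcal/mol in electronic energy between the separate, relaxed molecules of the two sides at B3LYP-D3(BJ)/def2-TZVP//B3LYP-D3(BJ)/def2-SVP in the gas phase. In electronic energy in the gas phase, the change from B3LYP-D3(BJ)/def2-SVP to B3LYP-D3(BJ)/def2-TZVP//B3LYP-D3(BJ)/def2-SVP raises the barrier, counted from the separated molecules, by 5.8 kcal/mol.

Two levels remain, and each differs from the geometry's own level in both functional and basis set. Taking the Minnesota functional, the step has a barrier of 19.2 kcal/mol in electronic energy above the separated molecules at M06-2X/6-31G(d)//B3LYP-D3(BJ)/def2-SVP in the gas phase. Its two sides are separated by a reaction energy that comes to -30.1 kcal/mol in electronic energy between the separate, relaxed molecules of the two sides at M06-2X/6-31G(d)//B3LYP-D3(BJ)/def2-SVP in the gas phase. In electronic energy in the gas phase, the change from B3LYP-D3(BJ)/def2-SVP to M06-2X/6-31G(d)//B3LYP-D3(BJ)/def2-SVP raises the barrier, counted from the separated molecules, by 2.0 kcal/mol.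

The last level carries a dispersion term of its own and a basis set with diffuse functions. There the step has a barrier of 23.5 kcal/mol in electronic energy above the separated molecules at ωB97X-D/6-311+G(d,p)//B3LYP-D3(BJ)/def2-SVP in the gas phase. Its two sides are separated by a reaction energy that comes to -25.4 kcal/mol in electronic energy between the separate, relaxed molecules of the two sides at ωB97X-D/6-311+G(d,p)//B3LYP-D3(BJ)/def2-SVP in the gas phase. In electronic energy in the gas phase, the change from B3LYP-D3(BJ)/def2-SVP to ωB97X-D/6-311+G(d,p)//B3LYP-D3(BJ)/def2-SVP raises the barrier, counted from the separated molecules, by 6.3 kcal/mol.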